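`C=C/[CH:8]=[CH:4]\[CH:7]=[CH:9]/[CH2:2]c1ccoc1>>C=C[CH2:8]/[CH:4]=[CH:7]\[CH:9]=[CH:2]\c1ccoc1`

`C=C/[CH:8]=[CH:4]\[CH:7]=[CH:9]/[CH2:2]CC(C)C>>C=C[CH2:8]/[CH:4]=[CH:7]\[CH:9]=[CH:2]\CC(C)C`

Read from left to right, both reactions drawn here are of one class: each is a [1,5]-sigmatropic hydrogen shift.

The reacting frame is common to the 3-furyl member and the isobutyl member: an open chain of seven carbons that starts with a terminal vinyl group and runs through C8, C4, C7 and C9 to C2. Each reactant is a conjugated triene, with double bonds in the vinyl group, at C4-C8 and at C9-C7. C2 is a saturated carbon bonded to C9, and it carries H2, a second hydrogen and the varied group. In both members, H2-C2 breaks and H2-C8 forms. Along the chain, C2-C9 rises to a double bond, C9-C7 drops to a single bond, C7-C4 rises to a double bond and C4-C8 drops to a single bond. The one group that is changed sits directly on C2, the atom that loses H2. In the 3-furyl member it is a five-membered ring of four carbons and one oxygen, and in the isobutyl member an open branched chain of four carbons. Each product is a conjugated diene that bears the varied group on C2. At its other end stands C8, now a saturated carbon that carries the former H2, a second hydrogen and the vinyl group.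

Two barriers that lie 1.0 kcal/mol or less apart count as too close to call; the geometries come from the gas phase for both media; the kind of energy and the level stay the same throughout: electronic energy, at B3LYP-D3(BJ)/def2-SVP; both members' barriers are counted from the reactant at its lowest located minimum.

In the gas phase the barrier is 36.4 kcal/mol for the 3-furyl member and 39.8 kcal/mol for the isobutyl member: the 3-furyl member has the lower barrier, by 3.4 kcal/mol.

The 3-furyl member's barrier stands at 36.9 kcal/mol and the isobutyl member's at 40.2 kcal/mol in a conductor-like polarizable continuum model of toluene; between the two lies a gap of 3.3 kcal/mol, the 3-furyl member being the lower.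

The 3-furyl member's barrier moves by +0.5 kcal/mol from the gas phase to the conductor-like model of toluene, the isobutyl member's by +0.4 kcal/mol; with its sign, as the isobutyl member's barrier less the 3-furyl member's, the gap reads +3.4 kcal/mol and then +3.3 kcal/mol: a move of 0.1 kcal/mol.

For the 243 pairs counted in this class, which 139 reactions make up, the sizes of the moves have these medians: 0.3 kcal/mol for a barrier, 0.1 kcal/mol for a gap; for eight of ten gaps the move is 0.2 kcal/mol or less; of the 113 pairs whose gap is called in the gas phase, the order in the conductor-like model of toluene is the same in 109, the reverse in none and too close to call in 4; this pair is one of those counted.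

For a further pair of this class, the estimate of the gap in the conductor-like model of toluene is the gap in the gas phase, to within 0.2 kcal/mol in eight cases of ten; against a gap's 0.1 kcal/mol, a barrier's own median move is 0.3 kcal/mol: twice as much or more; none of these numbers says how accurate the continuum model is.

Here the gap moves by 0.1 kcal/mol, which is within the allowance of 0.2 kcal/mol; the 3-furyl member has the lower barrier in the gas phase and in the conductor-like model of toluene alike: the order holds.

How often such an estimate holds was counted on some computed cases of the class; for further cases it may hold less often.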